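`[H]/N=[C:7](C)/[C:8](C)=[C:1](/O)[O:5]C`

Which ring of atoms carries the change? At the saddle point the reacting atoms C1, C8, C7 and O5 form a ring of four atoms, and the reaction as drawn places them: `[H]/N=[C:7](C)/[C:8](C)=[C:1](/O)[O:5]C>>[H]/N=[C:7](\C)[O:5]C.C[C:8]#[C:1]O`. This step is classed by the bonds that change in it: a carbon-oxygen bond forms, a carbon-carbon bond breaks, a carbon-oxygen bond breaks and a carbon-carbon double bond becomes a triple bond; the other members are steps that start from one molecule, taken from a public data set and computed anew, that share this pattern. The class takes in which changing bonds share an atom and leaves out all else in a structure; in size the members go up to 10 non-hydrogen atoms.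

What is the starting molecule? The reactant `[H]/N=[C:7](C)/[C:8](C)=[C:1](/O)[O:5]C` is one open molecule with a chain of three carbon atoms, C7, C8 and C1. C7 bears a methyl group and a double bond to a nitrogen that carries one hydrogen. C8 bears a methyl group, has a single bond to C7 and has a double bond to C1. C1 bears a hydroxyl group and O5, and O5 bears a methyl group.

Which bonds change between these atoms? The new bond C7-O5 forms. C8-C7 breaks and C1-O5 breaks in the same step. C1-C8 rises to a triple bond.

What comes out? The step gives two molecules, `[H]/N=[C:7](\C)[O:5]C` and `C[C:8]#[C:1]O`. In `[H]/N=[C:7](\C)[O:5]C`, C7 now bears O5 in place of C8. In `C[C:8]#[C:1]O`, the new triple bond joins C8, with its methyl group, to C1, with its hydroxyl group.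

The two barriers are taken from the minimum at the reactant end of the path; one level serves throughout, B3LYP-D3(BJ)/def2-SVP in the gas phase, for geometries and harmonic frequencies too; in this class one molecule passes through the saddle point. No vibration is ever at rest; what all of them keep at absolute zero is the zero-point energy, and its change enters the barrier. In electronic energy the barrier is 94.8 kcal/mol, with zero-point energy 90.9 kcal/mol: this step's correction comes to -3.9 kcal/mol. Counted over 78 of the class's steps, the correction has a median of -3.4 kcal/mol; the middle four fifths reach from -4.2 kcal/mol to -2.4 kcal/mol; the step told here lies inside that range. The rule to carry over: electronic barrier less 3.4 kcal/mol gives the barrier with zero-point energy, within 1.0 kcal/mol for at least four in five counted steps. The rule's answer for this step is 91.4 kcal/mol, the calculated barrier 90.9 kcal/mol; they part by 0.5 kcal/mol: inside the margin.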